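Let us put the step on the board and read it slowly: `COC(=O)c1ccc(/[N:6]=[C:2](\C)[N:7]=[N+:4]=[N-:8])cc1>>COC(=O)c1ccc(-[n:6]2[c:2](C)[n:7][n:4][n:8]2)cc1`.

The forecaster thought of N6 as the nucleophilic end of the chain, with its lone pair going into N8. The step drawn here, read from left to right, is an azide-tetrazole ring closure.

Let us now read what is drawn. On the left we have an open chain. N6 carries the aryl ring with the ester group at its para position, C2 carries the methyl group, and N7, N4 and N8 make up the azide arm on C2. N6 is doubly bonded to C2, and the azide has a formal positive charge on N4 and a formal negative charge on N8. On the right the chain has closed. N6-N8 is the one new bond, and no bond breaks in the drawing. The ring on the right has five atoms, four of them nitrogen, and the ester group and the methyl group stand outside it.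

The forecaster pictured the main heavy-atom motion as the swing of the azide arm toward N6. The forecaster reasoned that the forming ring and the relief of the azide's separated charges would pull the closure along. The forecaster expected the para ester to draw density away from N6 and to raise the barrier a little against an alkyl imine. The forecaster judged that effect small because the closure would be driven mainly by the loss of the azide's dipolar character. The forecaster pictured N6-N8 at the transition state as short of the open-chain separation yet still some way from the final bond. The forecaster expected a central transition state, lying midway between the two ends. The forecaster guessed one figure for that distance and one for the barrier.

What do we want from the calculation? Three things: the height of the climb, the length of the new bond at the top, and the place of the top along the path.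

We turn to the calculation, with a word on how we count: barriers are counted from the minimum at the reactant end of the path; unless something else is named they are given in electronic energy, in the gas phase, at ωB97M-V/def2-TZVP//B3LYP-D3(BJ)/def2-SVP. What kind of path links the two ends? The path runs in one stage. And how do the two ends compare? Between them the calculation has a reaction energy of -16.8 kcal/mol in electronic energy between the minima at the two ends of the path at ωB97M-V/def2-TZVP//B3LYP-D3(BJ)/def2-SVP in the gas phase.

Does a continuum medium change the climb? Let us take the four continuum settings in turn. Going from the gas phase to a conductor-like polarizable continuum model of acetonitrile at B3LYP-D3(BJ)/def2-SVP, in electronic energy, moves the barrier, counted from the reactant at its lowest located minimum, by 0.4 kcal/mol, which counts as about the same. With the second model of that medium, going from the gas phase to the SMD (solvation model based on density) continuum model of acetonitrile at B3LYP-D3(BJ)/def2-SVP, in electronic energy, lowers the barrier, counted from the reactant at its lowest located minimum, by 1.1 kcal/mol. Now for the other medium: going from the gas phase to a conductor-like polarizable continuum model of toluene at B3LYP-D3(BJ)/def2-SVP, in electronic energy, moves the barrier, counted from the reactant at its lowest located minimum, by 0.2 kcal/mol, which counts as about the same. With its second model, going from the gas phase to the SMD (solvation model based on density) continuum model of toluene at B3LYP-D3(BJ)/def2-SVP, in electronic energy, moves the barrier, counted from the reactant at its lowest located minimum, by 0.9 kcal/mol, which counts as about the same.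

Now the height of the climb itself, level by level. With the saddle point and the minima on both sides kept as optimised at B3LYP-D3(BJ)/def2-SVP, the barrier in electronic energy above the minimum at the reactant end of the path in the gas phase comes to 14.6 kcal/mol at B3LYP-D3(BJ)/def2-SVP, 13.3 kcal/mol at B3LYP/6-31G(d), 15.2 kcal/mol at PBE0-D3(BJ)/def2-TZVP, 15.7 kcal/mol at ωB97X-D/6-311+G(d,p) and 15.3 kcal/mol at ωB97M-V/def2-TZVP. The blind forecast of 20.0 kcal/mol for the barrier in electronic energy above the minimum at the reactant end of the path at ωB97M-V/def2-TZVP//B3LYP-D3(BJ)/def2-SVP in the gas phase came out 4.7 kcal/mol too high.

Next we look at the new bond. The closed ring has an N6-N8 distance of 1.36 Å at the product end of the path. Going back along the path, we meet an N6-N8 distance of 2.15 Å at the transition state. The forecast of 2.05 Å for N6-N8 came out 0.10 Å too short, which counts as a hit.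

For charges and bond orders we need one more convention: the charges are IAO charges and the bond orders are of Wiberg's kind, in the IAO basis, at B3LYP-D3(BJ)/def2-SVP. We begin with the two atoms that the new bond joins. The calculation has N6 with a charge of -0.31 e at the reactant end of the path and N6 with a charge of -0.24 e at the transition state. At the other end of that bond we see N8 with a charge of -0.11 e at the reactant end of the path and N8 with a charge of -0.06 e at the transition state.

Now we go around the forming ring. At the transition state we read N6-N8 with a bond order of 0.33, C2-N7 with a bond order of 1.16 and N6-C2 with a bond order of 1.66. Beside them stands N4-N8 with a bond order of 2.21. N6-N8 has made 25% of its change in bond order. Where on the path does this structure stand? The blind forecast that the transition state would be central does not hold: the saddle point is early.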